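Read from the structures as drawn, the reacting atoms of `C[C:3]#[N+:9][N-:8][C:6](c1cccc(C(F)(F)F)c1)=[O:5]>>C[c:3]1[n:9][n:8][c:6](-c2cccc(C(F)(F)F)c2)[o:5]1` carry a group at each side: a methyl group on C3 and, on C6, a phenyl ring with a trifluoromethyl group in the meta position.

The step drawn here, read from left to right, is a ring closure of an N-acyl nitrile imine to a 1,3,4-oxadiazole.

The reactant, `C[C:3]#[N+:9][N-:8][C:6](=[O:5])c1cccc(C(F)(F)F)c1`, is a single neutral molecule whose formal charges stand on two adjacent nitrogen atoms: N9 carries the plus charge and N8 the minus charge. C3 is joined to the methyl carbon and, by a triple bond as drawn, to N9. N9 is joined to N8, and N8 to the carbonyl carbon C6. C6 holds a double bond to O5 and a single bond to a carbon of the phenyl ring. The five atoms C3, N9, N8, C6 and O5 thus make up an open chain, with C3 at one end and O5 at the other. C3 has no bond to oxygen in the reactant, and O5 has no bond to any atom but C6. No hydrogen atom stands on any of the five. The methyl group stays on C3 and the aryl group stays on C6.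

Four bonds change. The one new bond is C3-O5, which forms between the two ends of the chain. C3-N9 drops from the triple bond as drawn to a double bond. N8-C6 rises to a double bond from the single bond as drawn. C6-O5 drops to a single bond. No bond breaks in the drawing, and no atom enters or leaves, so reactant and product are isomers. The product, `Cc1nnc(-c2cccc(C(F)(F)F)c2)o1`, holds a new five-membered ring closed through oxygen and carries no formal charges.

In this class one molecule passes through the saddle point; level, geometries and harmonic frequencies: B3LYP-D3(BJ)/def2-SVP; an ideal gas, 298.15 K, 1 atm; barriers count from the reactant at its lowest located minimum. Added here are the changes in zero-point energy and thermal enthalpy and the entropy term, which is minus the temperature times the change in entropy. A correction of +0.5 kcal/mol leads from 7.3 kcal/mol in electronic energy to 7.8 kcal/mol in free energy. By itself the entropy term is +1.6 kcal/mol: on one molecule's way to the saddle point, translation and nearly all rotation stay as they were. Four in five of 97 counted reactions of the class show a correction from +0.4 kcal/mol to +1.4 kcal/mol, median +0.8 kcal/mol; here it lies inside that range. For a further reaction of the class: its electronic barrier plus 0.8 kcal/mol, margin 0.6 kcal/mol: enough in at least four of five counted reactions. 7.3 kcal/mol plus 0.8 kcal/mol makes 8.1 kcal/mol; computed: 7.8 kcal/mol; the gap, 0.3 kcal/mol, lies inside the margin.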